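In `Fc1c(F)c(F)c([C:2]#[CH:7])c(F)c1F.C[BH:5]C>>C[B:5](C)[C:2](c1c(F)c(F)c(F)c(F)c1F)=[CH2:7]` the bonds to be made are C2-B5 and C7-H5, and the bond to be broken is B5-H5.

As drawn, from left to right, this step is a hydroboration of an alkyne by a free monomeric borane, boron and hydrogen adding to one side over four centres.

What is the alkyne? It is `[CH:7]#[C:2]c1c(F)c(F)c(F)c(F)c1F`, ethynylpentafluorobenzene: a benzene ring that carries five fluorine atoms and one ethynyl group. The ethynyl group consists of C2 and C7, joined by a triple bond. C2 is the inner carbon, bonded directly to the ring. C7 is the terminal carbon and carries one hydrogen of its own.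

What is the borane? It is `C[BH:5]C`, dimethylborane. B5 has three neighbours: two methyl groups and H5.

Which end of the alkyne takes which atom of the borane? The drawing answers this from the labels. B5 goes to C2, the carbon that bears the fluorinated ring, and H5 goes to C7, the terminal carbon.

What is new in the product `[CH2:7]=[C:2]([B:5](C)C)c1c(F)c(F)c(F)c(F)c1F`? The C2-C7 triple bond is now drawn as a double bond. C2 bears the ring and the dimethylboryl group, and C7 has become a methylene end with two hydrogens, one of which is the former H5. B5 has lost its hydrogen and has C2 as its third neighbour.

Electronic energies in the gas phase, barriers from the separated molecules; both levels on geometries from B3LYP-D3(BJ)/def2-SVP.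

This step's barrier reads 10.2 kcal/mol at B3LYP/def2-SVP and 2.6 kcal/mol at B3LYP-D3(BJ)/def2-SVP, a move by -7.6 kcal/mol.

For that change the class's median is -6.3 kcal/mol over 126 steps computed alike; eight of ten lie between -8.4 kcal/mol and -5.3 kcal/mol; this step lies inside that span.

The B3LYP-D3(BJ)/def2-SVP barrier of a next step computed alike is estimated from its B3LYP/def2-SVP barrier by adding the class's median, and 2.1 kcal/mol is the allowance: no fewer than eight of ten counted steps lay within the allowance.

The bare distance between this step's two barriers is 7.6 kcal/mol; the sum with the median is 3.9 kcal/mol, 1.3 kcal/mol the distance left: within the allowance.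

The 126 steps counted include this step.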